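Let us start with what is drawn on the board, `O=C(C(F)(F)F)/[CH:2]=[CH:7]\[CH2:6][O:4][CH:9]=[CH2:1]`. C2 carries the trifluoroacetyl group and is doubly bonded to C7, and the alkene is drawn Z. C7 is joined to the methylene carbon C6, C6 carries O4, and O4 carries the vinyl unit, in which C9 is doubly bonded to the terminal methylene C1.

Now we read across the arrow, `O=C(C(F)(F)F)/[CH:2]=[CH:7]\[CH2:6][O:4][CH:9]=[CH2:1]>>O=C(C(F)(F)F)[C@H:2]([CH2:1][CH:9]=[O:4])[CH:7]=[CH2:6]`. The new bond C1-C2 forms and O4-C6 breaks. C9-O4 rises to a double bond and C6-C7 rises to a double bond, while C1-C9 drops to a single bond and C7-C2 drops to a single bond. In the product, `[CH2:6]=[CH:7][C@@H:2]([CH2:1][CH:9]=[O:4])C(=O)C(F)(F)F`, C2 carries the trifluoroacetyl group, the new vinyl unit and the methylene C1, which runs on to the aldehyde carbon C9.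

The reacting atoms C1, C2, C7, C6, O4 and C9 form a ring of six at the transition state. Both paths change the same bonds from the same structure. We tell them apart by the shape of that ring, boat on one path and chair on the other, and in both the trifluoroacetyl carbonyl group is s-cis to the reacting C2-C7 double bond.

What might one look for from the structures alone? The forecaster expected that the chair path would have the lower barrier. It reasoned that a boat would force eclipsing along the forming and breaking bonds. It argued that a boat would also bring C9 and C7 face to face, with repulsion between them. The forecaster thought that a chair would keep those positions staggered. It reasoned that the pull of the trifluoroacetyl group would act alike on both shapes. It mistakenly pictured that group pseudo-equatorial in a chair, where the Z alkene in fact holds it pseudo-axial, and it expected contact between the group and the C9 end in a boat. The forecaster expected that the gap would be near the usual chair-boat difference for an open-chain allyl vinyl ether, slightly tempered by the small vinyl terminus.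

Now for the energies: the level is ωB97M-V/def2-TZVP//B3LYP-D3(BJ)/def2-SVP in the gas phase and the energies are given in electronic energy, unless something else is named; a barrier is counted from the reactant at its lowest located minimum. The blind forecast that the chair path would have the lower barrier holds: the barrier in electronic energy above the reactant at its lowest located minimum at ωB97M-V/def2-TZVP//B3LYP-D3(BJ)/def2-SVP in the gas phase on the chair path, 35.3 kcal/mol, is lower than that on the boat path, 41.8 kcal/mol. As for the size of the separation, the blind forecast of 4.0 kcal/mol for the gap by which the chair path would lie below the other, both barriers taken in electronic energy above the reactant at its lowest located minimum at ωB97M-V/def2-TZVP//B3LYP-D3(BJ)/def2-SVP in the gas phase, came out 2.5 kcal/mol too small.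

Read from the common zero, the barrier in electronic energy above the reactant at its lowest located minimum at ωB97M-V/def2-TZVP//B3LYP-D3(BJ)/def2-SVP in the gas phase of the chair path lies 6.5 kcal/mol below that of the boat path. We mark on the board that the chair path is favoured over the boat path, of the paths computed. Both paths arrive at the same product, and the reaction energy in electronic energy between the separate, relaxed molecules of the two sides at ωB97M-V/def2-TZVP//B3LYP-D3(BJ)/def2-SVP in the gas phase on the boat path, -15.2 kcal/mol, and that on the chair path, -15.2 kcal/mol, are about the same.

Next we turn to the transition states themselves, and a word on terms comes in here: by bond order is meant the Wiberg bond order in the IAO basis, by charge the IAO charge, at B3LYP-D3(BJ)/def2-SVP. Setting the two structures side by side, the two paths are about the same in the mean share of their change in bond order that the two forming and breaking bonds have made, the charge on C1, the charge on O4, the charge on C6 and the charge on C2, all at the transition state. We look at the synchronicity next. The synchronicity at the chair transition state, 0.67, is larger than that at the boat transition state, 0.58.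

Now each path on its own. Taking the boat, O4-C6 is further along than C1-C2 at the boat transition state. The chair gets the same question, and there O4-C6 is further along than C1-C2 at the chair transition state. As for the position along the path, the transition state is central in both paths.

Finally, the barrier in electronic energy above the reactant at its lowest located minimum at B3LYP-D3(BJ)/def2-SVP in the gas phase on the boat path, 33.6 kcal/mol, is higher than that on the chair path, 28.3 kcal/mol.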